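In `CO[C:2]1=[C:5](Cl)[CH2:3][N:4]=[N:7][CH2:1]1>>CO[C:2]([C:5](Cl)=[CH2:3])=[CH2:1].[N:4]#[N:7]` the bonds C3-N4 and C1-N7 have to break. The six-membered ring of the reactant carries chlorine on C5 and the methoxy group on C2, and its two nitrogen atoms, N4 and N7, are tied to the methylene carbons C3 and C1. Both carbon-nitrogen links go, so the ring opens and dinitrogen leaves. In the same step, C3-C5 rises to a double bond, C2-C1 rises to a double bond, and C5-C2 drops to a single bond. The drawn double bond N7-N4 rises to a triple bond. As drawn, from left to right, this step is a retro-Diels-Alder loss of dinitrogen from a 3,6-dihydropyridazine to a diene.

The saddle point of this step and the minima on both sides were optimised at B3LYP-D3(BJ)/def2-SVP, and every other level in this discussion is a single point on those geometries. What follows concerns this one saddle point and these three levels, and it gives no ranking among them. How high does the saddle point stand above the reactant? What energy separates the two sides of the reaction? And how far do these two quantities differ from one level to the next?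

Throughout, barriers are counted from the reactant at its lowest located minimum; unless something else is named they are given in electronic energy, in the gas phase, at B3LYP-D3(BJ)/def2-SVP. The calculation gives an 11.3 kcal/mol barrier in electronic energy above the reactant at its lowest located minimum at B3LYP-D3(BJ)/def2-SVP in the gas phase. Between the two sides it places a reaction energy of -35.5 kcal/mol in electronic energy between the separate, relaxed molecules of the two sides at B3LYP-D3(BJ)/def2-SVP in the gas phase.

The next level replaces the functional, keeps the basis set and leaves the structures as optimised. The single point on the saddle point and the minima yields a 16.6 kcal/mol barrier in electronic energy above the reactant at its lowest located minimum at ωB97X-D/def2-SVP//B3LYP-D3(BJ)/def2-SVP in the gas phase. For the two sides of the reaction there is a reaction energy of -33.4 kcal/mol in electronic energy between the separate, relaxed molecules of the two sides at ωB97X-D/def2-SVP//B3LYP-D3(BJ)/def2-SVP in the gas phase. Going from B3LYP-D3(BJ)/def2-SVP to ωB97X-D/def2-SVP//B3LYP-D3(BJ)/def2-SVP, in electronic energy in the gas phase, raises the barrier, counted from the reactant at its lowest located minimum, by 5.4 kcal/mol.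

The third level keeps that functional and replaces the basis set. Here the saddle point is assigned a 13.7 kcal/mol barrier in electronic energy above the reactant at its lowest located minimum at ωB97X-D/def2-TZVP//B3LYP-D3(BJ)/def2-SVP in the gas phase. The reaction is assigned a reaction energy of -39.3 kcal/mol in electronic energy between the separate, relaxed molecules of the two sides at ωB97X-D/def2-TZVP//B3LYP-D3(BJ)/def2-SVP in the gas phase. Going from B3LYP-D3(BJ)/def2-SVP to ωB97X-D/def2-TZVP//B3LYP-D3(BJ)/def2-SVP, in electronic energy in the gas phase, raises the barrier, counted from the reactant at its lowest located minimum, by 2.4 kcal/mol.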